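`CN=[C:7]=[N:1]C.N#Cc1cccc([C:2](=[O:5])[OH:9])c1`

N1-H9 forms, C7-O5 forms and O9-H9 breaks in `CN=[C:7]=[N:1]C.N#Cc1cccc([C:2](=[O:5])[OH:9])c1>>C/N=[C:7](/[NH:1]C)[O:5][C:2](c1cccc(C#N)c1)=[O:9]`. The step drawn here, read from left to right, is an addition of a carboxylic acid to a carbodiimide over a ring of six, giving the O-acylisourea. The partner on the left is dimethylcarbodiimide, a small symmetrical reagent: each of its two nitrogens carries a methyl group, C7 is the carbon between them, and N1 is the nitrogen that takes up the hydrogen. The partner on the right is a benzoic acid with a cyano group meta to the acid group on the ring. In that acid group, O5 is the carbonyl oxygen on C2, O9 is the hydroxyl oxygen, and H9 is the acid hydrogen on O9. H9 ends on N1, which makes N1 a secondary nitrogen in the product. The oxygen that ends on C7 is O5, the carbonyl oxygen of the acid, and the hydroxyl oxygen O9 takes no new partner. The two oxygens trade roles in the drawing: O5-C2 drops to a single bond and C2-O9 rises to a double bond, which makes O9 the carbonyl oxygen of the product and O5 the bridge between C2 and C7. N1-C7 drops to a single bond, which leaves C7 with one carbon-nitrogen double bond where the carbodiimide had two. The ring named in the class runs through H9, N1, C7, O5, C2 and O9. The product holds every atom of both partners in one neutral molecule, and neither side of the drawing has a formal charge on any atom. Throughout this class two molecules become one; for both reaction energies the reactant side's energy is taken off the product side's: a difference between the separate, relaxed molecules of the two sides; geometries, harmonic frequencies and energies are all computed at B3LYP-D3(BJ)/def2-SVP in the gas phase; free energies are for ideal gases at 298.15 K, each species at 1 atm. This step's reaction energy: -20.7 kcal/mol in electronic energy, -6.2 kcal/mol in free energy; the correction is +14.5 kcal/mol. +12.5 kcal/mol is the entropy term by itself: two freely moving molecules have become one, which trades translation and rotation for vibration; the rest of the correction, +2.0 kcal/mol, is zero-point energy and thermal enthalpy. For the 22,021 computed steps of whatever class in which two molecules become one, the largest with 28 non-hydrogen atoms, the corrections centre on a median of +18.1 kcal/mol, with four in five between +16.1 kcal/mol and +19.7 kcal/mol; a step of an unknown class can go by this: add 18.1 kcal/mol to its electronic reaction energy, give or take 2.0 kcal/mol. That margin comes from the classes counted, most of them cycloadditions, and does not hold for every class: many steps that join two molecules add only about 15 kcal/mol. +15.1 kcal/mol is the median correction of 49 counted steps of this one class; four in five of them lie from +14.5 kcal/mol to +16.5 kcal/mol; this step lies at the lower end of that range. Knowing the class sharpens the estimate: add 15.1 kcal/mol to the electronic reaction energy of a further step to reach the one in free energy, margin 1.4 kcal/mol, that range's farthest reach from its median; both margins are on the correction between the two kinds of energy, neither on the level's own error. Worked on this step, the rule by the count of molecules gives -2.6 kcal/mol; computed: -6.2 kcal/mol; 3.6 kcal/mol apart, outside the count's margin of 2.0 kcal/mol. The class's rule yields -20.7 kcal/mol plus 15.1 kcal/mol, that is -5.6 kcal/mol, and leaves 0.6 kcal/mol to the computed -6.2 kcal/mol: inside the class's margin of 1.4 kcal/mol; of the two the class's rule lands nearer.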